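How high is the barrier of the step `c1cc2c(n([c:5](n2)[CH:8]=[CH2:4])OCC=C)cc1C.C1CCC[CH:3]C1>>C1CC[CH:3]([CH2:4][CH:8][c:5]2nc3ccc(C)cc3n2OCC=C)CC1`, and how long is C4-C3 at its transition state?

The forecaster judged the cyclohexyl radical to be a nucleophilic secondary alkyl radical. The change drawn is an attack of a carbon radical on the methylene carbon of a vinyl arene. In the substrate, the vinyl group C8-C4 stands on C5, and C5 lies between two ring nitrogens, one of which carries the allyloxy group. As drawn, C4-C3 forms and C8-C4 becomes a single bond, leaving the unpaired electron on C8.

The forecaster reasoned that this electron would be delocalised into the ring through C5. The forecaster argued that trading a carbon-carbon pi bond for a sigma bond would release much energy, and that this delocalisation would add to it. It expected an early transition state on that account. The forecaster thought that the imine-like nitrogen next to C5 and the alkoxy group on the other ring nitrogen would make the ring electron-poor. Charge transfer from the radical into the alkene should then lower the barrier compared with simple styrene-like alkenes. The forecaster assumed that the translational entropy penalty would largely drop out of the barrier. It reasoned that the tightening of low-frequency motions would still add a free-energy cost. The forecaster judged that an early transition state would keep the forming bond long, and that polar assistance would stretch it slightly. The forecaster inferred one value for the barrier from these terms and one value for C4-C3 from the early picture.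

The neural network potential OrbMol v2 supplied both geometries and energies. Values are gas-phase free energy (298 K, 1 atm, Grimme's treatment of low modes), counted from the two partners' complex.

This step has a 7.0 kcal/mol barrier. The blind forecast of 7.0 kcal/mol for the barrier was right to the printed digit. It also carries a reaction energy of -28.2 kcal/mol, between the path's two minima. Only one starting arrangement and conformer of the partners was followed.

The geometry comes next, beginning with the two bonds around C8. The computation yields C8-C4 at 1.33 Å at the reactant end of the path, alongside a C5-C8 distance of 1.46 Å at the reactant end of the path. The optimised structures then give C8-C4 of length 1.35 Å at the saddle point, alongside a C5-C8 distance of 1.45 Å at the saddle point. Next comes a C8-C4 distance of 1.49 Å at the path's end, alongside a C5-C8 distance of 1.39 Å at the product end.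

The remaining question is the new bond. The product side has C4-C3 measuring 1.54 Å at the product end. The saddle point has C4-C3 at 2.39 Å in the transition state. The guess of 2.31 Å for C4-C3 proved 0.08 Å too short. The potential imitates ωB97M-V in def2-TZVPD.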